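Question: in the step `COC(OC)/[N:4]=[C:7](\C)[O:8][c:3]1ccccc1>>COC(OC)[N:4]([C:7](C)=[O:8])[c:3]1ccccc1`, which bonds change between which labelled atoms, and what sits at each reacting atom?

As drawn, from left to right, this step is a Chapman rearrangement.

Answer, reading the reactant `COC(/[N:4]=[C:7](\C)[O:8][c:3]1ccccc1)OC` from its reacting atoms outward. N4 carries a dimethoxymethyl group, a single carbon that bears one hydrogen and two methoxy groups. N4 is also joined by a double bond to C7. C7 bears a methyl group and O8, which makes the reactant an imidate. O8 is joined by single bonds to C7 and to C3. C3 is the carbon of an unsubstituted phenyl ring that bears O8, and the ring counts six carbons. Read along the chain, N4, C7 and O8 are three consecutive atoms, with the phenyl ring at the oxygen end and the dimethoxymethyl group at the nitrogen end. Neither structure bears a formal charge, and the two structures are isomers.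

Four bonds change, all of them among C3, N4, C7 and O8. C3-N4 forms. C3-O8 breaks. O8-C7 rises to a double bond. C7-N4 drops to a single bond. The bonds inside the phenyl ring, the methyl group and the dimethoxymethyl group stand outside this list.

What is new in the product `COC(OC)[N:4]([C:7](C)=[O:8])[c:3]1ccccc1` is an amide: N4 now bears three carbons, namely C3 of the phenyl ring, C7 and the dimethoxymethyl carbon, and C7 is a carbonyl carbon with O8 as its oxygen and the methyl group as its remaining substituent.

In this class one molecule passes through the saddle point; level, geometries and harmonic frequencies: B3LYP-D3(BJ)/def2-SVP, gas phase; both barriers count from the reactant at its lowest located minimum. Vibrations keep half a quantum each even at absolute zero: the zero-point energy; its change on the way to the saddle point goes into the barrier. A correction of -1.7 kcal/mol leads from 40.9 kcal/mol in electronic energy to 39.2 kcal/mol with zero-point energy. Over 127 counted reactions of the class: a median of -1.7 kcal/mol, -1.9 kcal/mol to -1.4 kcal/mol for four in five. Taking 1.7 kcal/mol off the electronic barrier of each of these reactions gave the one with zero-point energy to within 0.3 kcal/mol in at least four cases in five: the margin to keep. For this reaction the median correction gives 39.2 kcal/mol, the computed barrier 39.2 kcal/mol: a gap of 0.0 kcal/mol, inside the margin.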